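Groups round the reacting atoms, read off the drawing: `CC(=O)O[C:1]1=[CH:9][CH2:6][S:7](=O)(=O)[C@@H:2]1C>>CC(=O)O/[C:1]([CH:9]=[CH2:6])=[CH:2]\C.O=[S:7]=O`. C2 bears a methyl group and a hydrogen and is a stereocentre, C6 is a plain methylene with two hydrogens, and S7 between them carries two oxygens as a sulfonyl group. C1, next to C2, bears an acetoxy group through its oxygen, and C9 bears one hydrogen. The reactant is a five-membered cyclic sulfone with one double bond in the ring. That double bond joins C1 to C9, the two ring carbons with no bond to S7. C6-S7 and C2-S7 both break, the ring opens, and S7 leaves with its two oxygens as sulfur dioxide. C9-C1 drops to a single bond. C6-C9 rises to a double bond, and C1-C2 rises to a double bond as well. The organic product is an open-chain diene: C6 is now a terminal methylene, and the acetoxy group on C1 and the methyl group on C2 stand cis across the new C1-C2 double bond.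

Of this reaction's class 34 reactions are computed by us and summarised on a card (the numbers of one class's reactions, counted together); each is, as drawn, a cheletropic loss of sulfur dioxide from a 3-sulfolene to a diene; all of them start from a 2-methyl-3-sulfolene with a group at position 3, or a 2-phenyl-3-sulfolene with a group at position 3 or 4; where a reaction has more than one path, the card counts the one that forms the new stereogenic double bond in the (Z) form. The level is ωB97M-V/def2-TZVP//B3LYP-D3(BJ)/def2-SVP in the gas phase, the energies are electronic, and a barrier counts from the minimum at the reactant end of the path. On the card the middle eight tenths of the barriers run from 31.9 kcal/mol to 37.2 kcal/mol, around a median of 33.0 kcal/mol. The card's test on itself: each member is left out in turn and given the median of the others; the mean absolute error is 1.5 kcal/mol, and 74% of the estimates lie within two kcal/mol. Without this reaction in the count the card's median, its estimate, is 33.0 kcal/mol. Calculated, this reaction's barrier is 32.4 kcal/mol. The range of eight in ten of the card's barriers has this one inside it. At 0.6 kcal/mol too high, the estimate's miss is smaller than the card's mean error of 1.5 kcal/mol. The card tells the two breaking bonds by their length: in each of its reactions the shorter one and the longer one; at the saddle point, the shorter breaking bond (C2-S7 here) spans 2.17 Å to 2.29 Å over the card's middle eight tenths, is estimated at 2.21 Å and calculated at 2.21 Å; the longer breaking bond (C6-S7 here) spans 2.36 Å to 2.52 Å over the card's middle eight tenths, is estimated at 2.41 Å and calculated at 2.40 Å.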